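What changes in the step `CC1(C)[N:8]=[CH:4][O:3][CH2:2]1>>CC1(C)[N:8]([CH:4]=[O:3])[CH2:2]1`, and how high is its barrier? The bonds change in a ring of four reacting atoms at the saddle point: C2, O3, C4 and N8. A carbon-nitrogen bond forms, a carbon-oxygen bond breaks, a carbon-oxygen single bond becomes a double bond and a carbon-nitrogen double bond becomes a single bond: this pattern the step shares with the other members of its class, steps that start from one molecule, all from two public data sets, all recomputed at one level. In the steps of one class the same bonds change and the same ones share an atom; the members have at most 9 non-hydrogen atoms. The reactant is a five-membered ring of N8, C4, O3, C2 and a quaternary carbon, in that sequence. The quaternary carbon carries two methyl groups and is bonded to both C2 and N8. C2 is a methylene carbon. C4 is a methine carbon with one hydrogen, joined to O3 by a single bond and to N8 by a double bond. N8 carries no hydrogen. Neither structure carries a formal charge. C2-N8 forms between the methylene carbon and the nitrogen, and C2-O3 breaks on the same carbon. O3-C4 rises to a double bond, and C4-N8 drops to a single bond. The product holds a new three-membered ring of N8, C2 and the quaternary carbon. N8 now bears a formyl group, in which C4 carries its hydrogen and O3 is a terminal carbonyl oxygen. In this class one molecule passes through the saddle point; its barriers here are measured from the minimum at the reactant end of the path, at B3LYP-D3(BJ)/def2-SVP, gas phase, on that level's own geometries and harmonic frequencies. A barrier with zero-point energy is the electronic barrier plus the change in the energy that vibrations retain at absolute zero. This step's barrier is 55.7 kcal/mol in electronic energy and 52.8 kcal/mol with zero-point energy: a correction of -2.9 kcal/mol. In the 46 steps counted for this class the median correction is -2.1 kcal/mol, four in five from -3.1 kcal/mol to -1.1 kcal/mol; this step's correction lies inside that range. For a further step of the class: its electronic barrier less 2.1 kcal/mol, margin 1.0 kcal/mol: enough in at least four of five counted steps. For this step the median correction gives 53.6 kcal/mol, the computed barrier 52.8 kcal/mol: a gap of 0.8 kcal/mol, inside the margin.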